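`C[Si:7](C)(C)[N:3](c1ccc(F)cc1)[CH:4]=[O:9]`

Look at the left-hand structure first. N3 carries three groups: a trimethylsilyl group through Si7, a para-fluorophenyl ring, and a formyl group in which C4 is double-bonded to O9. The formyl oxygen sits two bonds from N3, within reach of the silicon on paper. Drawn out, the step is `C[Si:7](C)(C)[N:3](c1ccc(F)cc1)[CH:4]=[O:9]>>C[Si:7](C)(C)[O:9]/[CH:4]=[N:3]/c1ccc(F)cc1`.

As drawn, from left to right, this step is a 1,3-shift of a silyl group from nitrogen to oxygen.

Reading the two sides against each other, Si7-O9 forms and Si7-N3 breaks. N3-C4 rises to a double bond, and C4-O9 drops to a single bond. The fluorophenyl ring stays on N3 on both sides.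

How hard should that be? The forecaster pictured silicon bonded to N3 and O9 at once on the way across. It reasoned that silicon tolerates a fifth partner at a transition state. It argued that the nitrogen lone pair should make the carbonyl oxygen nucleophilic toward silicon. The forecaster judged the para-fluorophenyl ring a spectator for the barrier.

For the end point, the forecaster expected silicon's strong preference for oxygen over nitrogen to carry the step downhill. It argued that the product would give up the stabilisation of the amide. It reasoned that the carbon-nitrogen double bond would be weaker than the carbon-oxygen double bond lost. The aryl ring should conjugate with that new double bond, and that would tip the balance further toward the product.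

For the figures that come now, barriers are counted from the reactant at its lowest located minimum; unless something else is named they are given in electronic energy, in the gas phase, at ωB97M-V/def2-TZVP//B3LYP-D3(BJ)/def2-SVP.

The calculation gives the saddle point a barrier of 18.8 kcal/mol in electronic energy above the reactant at its lowest located minimum at ωB97M-V/def2-TZVP//B3LYP-D3(BJ)/def2-SVP in the gas phase.

The blind forecast of 25.0 kcal/mol for the barrier in electronic energy above the reactant at its lowest located minimum at ωB97M-V/def2-TZVP//B3LYP-D3(BJ)/def2-SVP in the gas phase lies 6.2 kcal/mol over the calculated value.

That figure is bare electronic energy, and a chemist at the bench thinks in other kinds. Zero-point energy is the energy of vibration that a molecule keeps even in its lowest state. With that term included, the step has a barrier of 18.5 kcal/mol in electronic energy with zero-point energy above the reactant at its lowest located minimum at ωB97M-V/def2-TZVP//B3LYP-D3(BJ)/def2-SVP in the gas phase. Enthalpy comes next, with a barrier of 18.0 kcal/mol in enthalpy above the reactant at its lowest located minimum at ωB97M-V/def2-TZVP//B3LYP-D3(BJ)/def2-SVP in the gas phase. The free energy follows, at a barrier of 19.2 kcal/mol in free energy (harmonic, 1 atm) above the reactant at its lowest located minimum at ωB97M-V/def2-TZVP//B3LYP-D3(BJ)/def2-SVP in the gas phase. Treating the low modes separately gives a barrier of 19.0 kcal/mol in free energy (low modes after Grimme, 1 atm) above the reactant at its lowest located minimum at ωB97M-V/def2-TZVP//B3LYP-D3(BJ)/def2-SVP in the gas phase. The other standard state shows a barrier of 19.2 kcal/mol in free energy (harmonic, 1 M) above the reactant at its lowest located minimum at ωB97M-V/def2-TZVP//B3LYP-D3(BJ)/def2-SVP in the gas phase. With the low modes treated separately, that standard state shows a barrier of 19.0 kcal/mol in free energy (low modes after Grimme, 1 M) above the reactant at its lowest located minimum at ωB97M-V/def2-TZVP//B3LYP-D3(BJ)/def2-SVP in the gas phase.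

Now the same geometries at other levels. The barrier in electronic energy above the reactant at its lowest located minimum in the gas phase, always with the saddle point and the minima on both sides as optimised at B3LYP-D3(BJ)/def2-SVP, comes to 20.3 kcal/mol at B3LYP-D3(BJ)/def2-SVP, 19.4 kcal/mol at B3LYP-D3(BJ)/6-31G(d), 20.2 kcal/mol at B3LYP-D3(BJ)/def2-TZVP, 19.3 kcal/mol at M06-2X/6-31G(d) and 18.8 kcal/mol at ωB97M-V/def2-TZVP.

Two basis sets can be laid beside the one used for the geometries. Set against B3LYP-D3(BJ)/def2-SVP, B3LYP-D3(BJ)/6-31G(d)//B3LYP-D3(BJ)/def2-SVP moves the barrier, counted from the reactant at its lowest located minimum, by 0.9 kcal/mol, which counts as about the same, both in electronic energy in the gas phase. Set against B3LYP-D3(BJ)/def2-SVP, B3LYP-D3(BJ)/def2-TZVP//B3LYP-D3(BJ)/def2-SVP moves the barrier, counted from the reactant at its lowest located minimum, by 0.1 kcal/mol, which counts as about the same, both in electronic energy in the gas phase.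

Solvent comes last, with two continuum models for each of two solvents. For the first solvent, going from the gas phase to a conductor-like polarizable continuum model of acetonitrile at B3LYP-D3(BJ)/def2-SVP, in electronic energy, moves the barrier, counted from the reactant at its lowest located minimum, by 0.9 kcal/mol, which counts as about the same, and going from the gas phase to the SMD (solvation model based on density) continuum model of acetonitrile at B3LYP-D3(BJ)/def2-SVP, in electronic energy, moves the barrier, counted from the reactant at its lowest located minimum, by 0.2 kcal/mol, which counts as about the same. For the second solvent, going from the gas phase to a conductor-like polarizable continuum model of toluene at B3LYP-D3(BJ)/def2-SVP, in electronic energy, moves the barrier, counted from the reactant at its lowest located minimum, by 0.5 kcal/mol, which counts as about the same, and going from the gas phase to the SMD (solvation model based on density) continuum model of toluene at B3LYP-D3(BJ)/def2-SVP, in electronic energy, moves the barrier, counted from the reactant at its lowest located minimum, by 0.1 kcal/mol, which counts as about the same.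

That leaves where the step leads. The path closes with a reaction energy in electronic energy between the minima at the two ends of the path at ωB97M-V/def2-TZVP//B3LYP-D3(BJ)/def2-SVP in the gas phase that comes to 0.8 kcal/mol. The relaxed molecules give a reaction energy in electronic energy between the separate, relaxed molecules of the two sides at ωB97M-V/def2-TZVP//B3LYP-D3(BJ)/def2-SVP in the gas phase that comes to 0.8 kcal/mol. The calculation also has a reaction energy in electronic energy between the minima at the two ends of the path at B3LYP-D3(BJ)/def2-SVP in the gas phase that comes to 2.5 kcal/mol.

The blind forecast of -4.0 kcal/mol for the reaction energy in electronic energy between the separate, relaxed molecules of the two sides at ωB97M-V/def2-TZVP//B3LYP-D3(BJ)/def2-SVP in the gas phase lies 4.8 kcal/mol under the calculated value.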